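`O=[C:5]=[CH:2]Cl.CC(C)(C)[CH:4]=[O:9]`

Two bonds have to be made here: C2-C4 and C5-O9. C2-C5 drops to a single bond, and C4-O9 drops to a single bond. The partners are `O=[C:5]=[CH:2]Cl` and `CC(C)(C)[CH:4]=[O:9]`, and the product is `CC(C)(C)[C@@H:4]1[O:9][C:5](=O)[C@H:2]1Cl`. In the drawing, C5 is the middle carbon of the three-atom chain with two double bonds in the first partner, and C2 is the carbon at its end that carries the chlorine. C4 is the aldehyde carbon of the second partner, carrying the tert-butyl group, and O9 is its oxygen. The atoms C2, C4, O9 and C5 end up in a four-membered ring, and C5 keeps its carbonyl oxygen.

The saddle point and the minima on both sides were optimised at B3LYP-D3(BJ)/def2-SVP, and every other level below is a single point on those structures. A barrier in a paper always comes with a level, and I read the two as one thing. My questions are plain ones. How high is the barrier for this ring closure? What does the reaction energy come to? When the level is swapped, by how much does the barrier shift? I will take the levels one at a time and keep each barrier next to its reaction energy and its shift.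

The level is B3LYP-D3(BJ)/def2-SVP in the gas phase and the energies are given in electronic energy, unless something else is named; a barrier is counted from the separated molecules. For the ring closure the calculation finds an 11.7 kcal/mol barrier in electronic energy above the separated molecules at B3LYP-D3(BJ)/def2-SVP in the gas phase. The whole change from starting materials to ring comes out as a reaction energy of -37.8 kcal/mol in electronic energy between the separate, relaxed molecules of the two sides at B3LYP-D3(BJ)/def2-SVP in the gas phase.

Now the first single point. Here the ring closure has a 15.4 kcal/mol barrier in electronic energy above the separated molecules at B3LYP/6-31G(d)//B3LYP-D3(BJ)/def2-SVP in the gas phase. For the whole change, the figure is a reaction energy of -33.1 kcal/mol in electronic energy between the separate, relaxed molecules of the two sides at B3LYP/6-31G(d)//B3LYP-D3(BJ)/def2-SVP in the gas phase. In electronic energy in the gas phase, the change from B3LYP-D3(BJ)/def2-SVP to B3LYP/6-31G(d)//B3LYP-D3(BJ)/def2-SVP raises the barrier, counted from the separated molecules, by 3.7 kcal/mol.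

That leaves one single point to read. This time the ring closure shows a 16.5 kcal/mol barrier in electronic energy above the separated molecules at M06-2X/6-311+G(d,p)//B3LYP-D3(BJ)/def2-SVP in the gas phase. The whole change now comes in with a reaction energy of -38.4 kcal/mol in electronic energy between the separate, relaxed molecules of the two sides at M06-2X/6-311+G(d,p)//B3LYP-D3(BJ)/def2-SVP in the gas phase. In electronic energy in the gas phase, the change from B3LYP-D3(BJ)/def2-SVP to M06-2X/6-311+G(d,p)//B3LYP-D3(BJ)/def2-SVP raises the barrier, counted from the separated molecules, by 4.8 kcal/mol.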